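`N[CH:7](/C=C/O)[OH:1]`

How high is the barrier for the loss of a hydrogen molecule across C7 and O1, and what margin belongs to a further step of the same class? The reacting carbon C7 carries an amino group, a hydroxyl group made up of O1 and H1, the hydrogen H7 and a two-carbon alkenyl chain, as drawn in `N[CH:7](/C=C/O)[OH:1]>>N[C:7](/C=C/O)=[O:1].[H][H]`. The class of this step gathers steps that start from one molecule, drawn from two public data sets and recomputed at one level, in each of which, as here, a hydrogen-hydrogen bond forms, a carbon-hydrogen bond breaks, a hydrogen-oxygen bond breaks and a carbon-oxygen single bond becomes a double bond. The sorting looks at the changing bonds and at which of them share an atom, at nothing beyond in the molecule; the members hold up to 9 non-hydrogen atoms.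

The reactant `N[CH:7]([OH:1])/C=C/O` is an open chain with six non-hydrogen atoms and one carbon-carbon double bond. Its C7 is a saturated carbon with four different substituents: the amino nitrogen, O1, H7 and the first carbon of the chain. That alkene carbon carries one hydrogen, and the far alkene carbon carries one hydrogen and a second hydroxyl group, drawn trans to C7 across the double bond. H1 stands on O1 and H7 on C7, so the two hydrogens that leave are on neighbouring atoms. C7-H7 breaks, O1-H1 breaks, H1-H7 forms, and C7-O1 rises to a double bond. At the saddle point the reacting atoms H7, C7, O1 and H1 form a ring of four atoms. The products are `N[C:7](=[O:1])/C=C/O` and `[H][H]`. In the first, C7 bears a double bond to O1 and no hydrogen, and O1 bears no hydrogen; the second is the hydrogen molecule.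

The two barriers told here count from the minimum at the reactant end of the path; in this class one molecule passes through the saddle point; all at B3LYP-D3(BJ)/def2-SVP, geometries and harmonic frequencies too, as an ideal gas at 298.15 K and 1 atm. From electronic to Gibbs free energy a barrier adds three changes: zero-point energy, thermal enthalpy, and entropy times minus the temperature. In electronic energy the barrier is 60.0 kcal/mol, in free energy 54.1 kcal/mol: this step's correction comes to -5.9 kcal/mol. Among 102 steps of this class the correction runs from -6.9 kcal/mol to -5.4 kcal/mol in four cases of five, with -5.9 kcal/mol as its median; the step told here lies inside that range. The rule to carry over: electronic barrier less 5.9 kcal/mol gives the barrier in free energy, within 1.0 kcal/mol for at least four in five counted steps. 60.0 kcal/mol less 5.9 kcal/mol leaves 54.1 kcal/mol; computed: 54.1 kcal/mol; the gap, 0.0 kcal/mol, lies inside the margin. With the geometries unchanged, a better level, ωB97M-V/def2-TZVP, gives this step an electronic barrier of 67.0 kcal/mol.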